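`Fc1ccc([C:3]2(c3ccc(F)cc3)[N:2]=[N:7][CH2:9][S:4]2)cc1`

Two para-fluorophenyl groups sit on C3, each with its fluorine para to that carbon, and N2 and S4 are the other two neighbours of C3. C9 is a methylene carbon: it carries two hydrogens and is bonded to N7 and S4. The step as drawn is `Fc1ccc([C:3]2(c3ccc(F)cc3)[N:2]=[N:7][CH2:9][S:4]2)cc1>>Fc1ccc([C-:3](c2ccc(F)cc2)[S+:4]=[CH2:9])cc1.[N:2]#[N:7]`. The step drawn here, read from left to right, is a loss of dinitrogen from a 2,5-dihydro-1,3,4-thiadiazole to a reactive thiocarbonyl ylide, which goes on to a thiirane in the Barton-Kellogg olefination.

The reactant, `Fc1ccc([C:3]2(c3ccc(F)cc3)[N:2]=[N:7][CH2:9][S:4]2)cc1`, is a five-membered ring made of C3, N2, N7, C9 and S4, and it carries no formal charge. Sulfur joins the two ring carbons on one side, and the two nitrogens join them on the other through a double bond, N7-N2. Two bonds break in this step: N2-C3 and C9-N7. No bond forms between atoms that were apart in the reactant. The two nitrogens come away as `[N:2]#[N:7]`, and N7-N2 rises to a triple bond. The other product, `[CH2:9]=[S+:4][C-:3](c1ccc(F)cc1)c1ccc(F)cc1`, is an open chain with S4 in the middle, C3 on one side and C9 on the other. C9-S4 rises to a double bond. The drawing of this product places a formal positive charge on S4 and a formal negative charge on C3, the carbon that holds both fluorophenyl groups. C9, now bonded to S4 alone among the heavy atoms, is the methylene end of the chain.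

Barriers are heights above the reactant at its lowest located minimum; the level is B3LYP-D3(BJ)/def2-SVP throughout, and the kind of energy is electronic; a solvent model enters by single points alone, on the geometries optimised in the gas phase. In a conductor-like polarizable continuum model of acetonitrile this step's barrier is 21.0 kcal/mol; in the SMD (solvation model based on density) continuum model of acetonitrile it is 22.0 kcal/mol; the shift with the change of model is +1.0 kcal/mol. With 33 steps of this class counted, a median shift of +0.9 kcal/mol is found, and a span of +0.4 kcal/mol to +1.2 kcal/mol for eight of ten; this step is one of the counted; it lies within that span. Turning to a further step of this class, to get the barrier in the SMD model of acetonitrile, add 0.9 kcal/mol to the one in the conductor-like model of acetonitrile, the margin being 0.5 kcal/mol (so far does the span reach from its median); what the margin covers is the shift's spread among the counted steps, not a model's error; the margin of this class is larger than half of its median shift (0.5 kcal/mol against 0.9 kcal/mol): in eight of ten counted steps the barrier shifts the same way, by +0.4 kcal/mol at one end and +1.2 kcal/mol at the other. Taking this step as the case, 21.0 kcal/mol plus 0.9 kcal/mol is 21.9 kcal/mol; computed in the SMD model of acetonitrile, the barrier is 22.0 kcal/mol; the two lie 0.1 kcal/mol apart, inside the margin; had nothing been added, 1.0 kcal/mol would lie between the two.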